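Start with what the drawing shows. The azide `[N-:8]=[N+:1]=[N:3]c1cccc(Cl)c1` is a chain of three nitrogens: N3 carries the chlorophenyl ring, N1 stands in the middle, and N8 is the bare terminal nitrogen. The alkene `[CH2:5]=[C:4](C)C` has two unlike ends: C4 carries two methyl groups and C5 is a methylene end. What can pair with what? Each end of the azide chain can meet each end of the double bond, and that gives two ways to close a ring of five atoms.

On the substituted carbon at terminal nitrogen path, N8-C4 and N3-C5 form, and the product is `C[C:4]1(C)[CH2:5][N:3](c2cccc(Cl)c2)[N:1]=[N:8]1`. On the substituted carbon at substituted nitrogen path, N3-C4 and N8-C5 form, and the product is `C[C:4]1(C)[CH2:5][N:8]=[N:1][N:3]1c1cccc(Cl)c1`. In both, the double bond of the alkene drops to a single bond, and N3-N1 drops to a single bond as well.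

Which pairing deserves the money? The drawing alone leaves that open, and all that can be offered before any calculation is a forecast from the structures. The forecaster reasoned that the filled pi orbital of the alkene would give electrons into the empty pi orbital of the azide. It reasoned that this empty orbital would have its larger lobe on N8. The forecaster argued that the two methyl groups would push the filled orbital toward C5 and that C4 would best carry positive character. From this it expected that C5 would pair with N8 and that C4 would pair with N3. The forecaster judged that two methyl groups beside the nitrogen with the aryl ring would carry a penalty. The forecaster thought that this penalty would trim the margin and would leave the electronic preference in front. The forecaster expected that the substituted carbon at substituted nitrogen path would have the lower barrier.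

Unless something else is named, an energy here is an electronic energy at ωB97M-V/def2-TZVP on geometries from B3LYP-D3(BJ)/def2-SVP in the gas phase, and a barrier is counted from the separated molecules. The blind forecast that the substituted carbon at substituted nitrogen path would have the lower barrier holds: the barrier in electronic energy above the separated molecules at ωB97M-V/def2-TZVP//B3LYP-D3(BJ)/def2-SVP in the gas phase on the substituted carbon at substituted nitrogen path, 19.7 kcal/mol, is lower than that on the substituted carbon at terminal nitrogen path, 21.2 kcal/mol. As to the size of the margin, the blind forecast of 2.5 kcal/mol for the gap by which the substituted carbon at substituted nitrogen path would lie below the other, both barriers taken in electronic energy above the separated molecules at ωB97M-V/def2-TZVP//B3LYP-D3(BJ)/def2-SVP in the gas phase, came out 1.0 kcal/mol too large, which counts as a hit.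

A sceptic still wants the gap stated plainly. In the calculation, the barrier in electronic energy above the separated molecules at ωB97M-V/def2-TZVP//B3LYP-D3(BJ)/def2-SVP in the gas phase of the substituted carbon at substituted nitrogen path lies 1.5 kcal/mol below that of the substituted carbon at terminal nitrogen path. The substituted carbon at substituted nitrogen path is favoured over the substituted carbon at terminal nitrogen path, of the paths computed.

A barrier is one number, though, and what has to be known next is the shape of each saddle point. In each path the reacting atoms form a ring of five atoms at the transition state. By bond order is meant the Wiberg bond order in the IAO basis, by charge the IAO charge, at B3LYP-D3(BJ)/def2-SVP. How far has each path come at that point? The transition state is early in both paths.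

How long are the two new bonds at each saddle point? In the optimised structures, N3-C5 at the transition state of the substituted carbon at terminal nitrogen path, 2.18 Å, is longer than N8-C4, 2.14 Å. Turning to the other path, N8-C5 at the transition state of the substituted carbon at substituted nitrogen path, 2.06 Å, is shorter than N3-C4, 2.27 Å.

And where does the charge sit? Take the nitrogen that bears the ring: the charge on N3 at the transition state of the substituted carbon at terminal nitrogen path, -0.18 e, is more positive than that at the transition state of the substituted carbon at substituted nitrogen path, -0.21 e. The remaining atoms of the one path show a charge of -0.16 e on N8 at the transition state of the substituted carbon at terminal nitrogen path, a charge of 0.04 e on C4 and a charge of -0.25 e on C5. Those of the other path show a charge of -0.14 e on N8 at the transition state of the substituted carbon at substituted nitrogen path, a charge of 0.09 e on C4 and a charge of -0.29 e on C5.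

Two questions remain. How do the two ring products compare in energy with their starting molecules? The calculation has it that the reaction energy in electronic energy between the separate, relaxed molecules of the two sides at ωB97M-V/def2-TZVP//B3LYP-D3(BJ)/def2-SVP in the gas phase on the substituted carbon at terminal nitrogen path, -32.3 kcal/mol, is lower than that on the substituted carbon at substituted nitrogen path, -28.8 kcal/mol. And how do the two barriers compare at the level used for the geometries? There, the barrier in electronic energy above the separated molecules at B3LYP-D3(BJ)/def2-SVP in the gas phase on the substituted carbon at substituted nitrogen path, 13.0 kcal/mol, is lower than that on the substituted carbon at terminal nitrogen path, 14.8 kcal/mol.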